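Student: How does `O=COC(O)CO` fall apart into three molecules in a single step, and how high is the hill it has to cross?

Tutor: Start with what the drawing tells you. Here is the labelled reaction: `O[CH2:2][CH:3](O)[O:9][CH:6]=[O:5]>>[O+:5]#[C-:6].O[CH:3]=[O:9].O[CH3:2]`. The formyl carbon C6 carries the hydrogen H6, the doubly bonded oxygen O5 and the ester oxygen O9. O9 is joined to C3, which bears a hydroxyl group and a hydrogen of its own. C3 is joined in turn to the methylene carbon C2, which bears the other hydroxyl group. On the product side C6 and O5 leave as `[C-:6]#[O+:5]`, C3 and O9 end up in `O=CO`, and C2 takes H6 with it as `CO`.

Now the bonds. C2-H6 forms. C6-H6 breaks, C3-C2 breaks and C6-O9 breaks. C3-O9 rises to a double bond, and C6-O5 rises to a triple bond. The atoms H6, C2, C3, O9 and C6 make up a ring of five at the transition state, and O5 stands outside that ring.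

Before any number, consider what a forecaster who saw only these structures made of them. The forecaster reasoned that breaking three sigma bonds for one new sigma bond and one new pi bond should be costly. It reasoned that passing a hydride across a small ring while a carbon-carbon bond stretches should add to that cost. The hydroxyl groups were expected to help with developing charge, but the forecaster thought that nothing would bring the cost down greatly. On sequence, the forecaster argued that C3-C2 should loosen first so that C2 could accept the hydride, and that C2-H6 would form only afterwards. It pictured a central transition state, and it expected all four bond changes to be coupled through one saddle, in a path of one stage.

Now we walk the path. Two conventions come first. For the energies, the level is B3LYP-D3(BJ)/def2-SVP in the gas phase and the energies are given in electronic energy, unless something else is named; a barrier is counted from the minimum at the reactant end of the path. For the bonds, bond orders are Wiberg bond orders in the IAO basis.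

Where is the top? In the calculation, the transition state lies at 42% of the stretch of the path in which the bonds change. The height of that saddle point is a barrier in electronic energy above the minimum at the reactant end of the path at B3LYP-D3(BJ)/def2-SVP in the gas phase that comes to 80.0 kcal/mol. A single-point energy on the same geometry yields a barrier in electronic energy above the minimum at the reactant end of the path at ωB97M-V/def2-TZVP//B3LYP-D3(BJ)/def2-SVP in the gas phase that comes to 85.9 kcal/mol. On the height, the blind forecast of 60.0 kcal/mol for the barrier in electronic energy above the minimum at the reactant end of the path at B3LYP-D3(BJ)/def2-SVP in the gas phase lies 20.0 kcal/mol under the calculated value.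

Look next at the hydrogen just past the top, and at the two bonds on either side of C3 and O9. There, 49% into the stretch of the path in which the bonds change, the electronic energy at B3LYP-D3(BJ)/def2-SVP in the gas phase stands at 75.0 kcal/mol above the minimum at the reactant end of the path; C2-H6 is 1.22 Å long (bond order 0.65), C6-H6 is 1.54 Å long (0.27), C3-C2 is 2.33 Å long (0.18), C6-O9 is 1.64 Å long (0.58).

What about the hydrogen's two bonds at the saddle point itself? The computed bond orders say that C6-H6 and C2-H6 are about equally far along at the transition state. The blind forecast that the transition state would be central holds: judged by how far the bond changes have come, the transition state is central.

Now the sequence. The forecast that C3-C2 would change before C2-H6 along the path has the numbers leaning its way: the bond orders just past the top put C3-C2 ahead, though it does not lead by enough on every measure for a firm call.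

As for the form of the path, the forecast that the path would run in one stage holds: the path has a single stage.

Finally, go to the product end and ask how far apart the three fragments stand. At that end, 98% into the stretch of the path in which the bonds change, the electronic energy at B3LYP-D3(BJ)/def2-SVP in the gas phase stands at 29.0 kcal/mol above the minimum at the reactant end of the path; C2-H6 is 1.09 Å long (bond order 0.91), C6-H6 is 2.09 Å long (0.03), C3-C2 is 2.72 Å long (0.01), C6-O9 is 2.08 Å long (0.16).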